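Student: Which bonds have to be made and broken in `C/[CH:3]=[N:2]\[NH:6][C:1](=O)O>>C/[CH:3]=[N+:2](/[C:1](=O)O)[NH-:6]`, and what happens to its barrier from one calculation to another?

Tutor: C1-N2 has to form and N6-C1 has to break, in the same step. What is called its class here: steps of two public data sets, computed anew, whose bonds form, break and change in order between the same elements and in the same pattern as this one's.

Start with the reactant. It is the hydrazone of acetaldehyde with a carboxylic acid group on its outer nitrogen, an open chain with no ring anywhere in it, and none of its atoms bears a formal charge. Read along the chain from the methyl group. The methyl group stands on C3, and C3 also carries one hydrogen and a double bond to N2. N2 has two neighbours, C3 and N6, and it bears no hydrogen. N6 has three neighbours: N2, one hydrogen and C1. C1 is the carbon of the carboxylic acid group, with a doubly bonded oxygen and a hydroxyl oxygen on it.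

Now look at what the drawing asks of these atoms. C1 changes partner between two neighbouring nitrogens: it leaves N6, takes N2 and keeps both of its oxygens. N2 and N6 stay joined to each other. The methyl group and the hydrogen on C3 take no part in the bonds that change.

In the product, the new bond C1-N2 gives N2 three neighbours, C3, N6 and C1, and a formal positive charge. N6 now bears one hydrogen and a formal negative charge, with N2 as its sole neighbour. The two formal charges stand on adjacent atoms, and the molecule as a whole is neutral.

Gas phase, electronic energies, barriers from the minimum at the reactant end of the path; the geometries come from B3LYP-D3(BJ)/def2-SVP. +0.7 kcal/mol: by so much this step's barrier moves from M06-2X/def2-TZVP, 61.7 kcal/mol, to ωB97M-V/def2-TZVP, 62.4 kcal/mol. That move has a median of -0.1 kcal/mol in its class (59 steps computed alike) and runs from -1.8 kcal/mol to +0.6 kcal/mol in eight of ten: this step lies over the upper end of that span. Between M06-2X/def2-TZVP and ωB97M-V/def2-TZVP the class's median move is small, -0.1 kcal/mol: on a next step of this class computed alike it is the allowance that counts: 1.7 kcal/mol around the barrier at M06-2X/def2-TZVP with the median added, as in eight of ten or more of these steps. This step's own sum, 61.6 kcal/mol, misses its barrier at ωB97M-V/def2-TZVP by 0.8 kcal/mol: within the allowance; the allowance is the longer of the span's two sides, so a step beyond the span's nearer end can still lie within the allowance; taken as it is, the barrier at M06-2X/def2-TZVP misses that at ωB97M-V/def2-TZVP by 0.7 kcal/mol; this step is one of the 59 steps counted.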